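`C[C-:9]=[N+:6]=[C:2](C)N.C#[CH:4]`

A methyl group sits on C9, a methyl group and an amino group sit on C2, and C4 carries H4 beside its triple bond: `C[C-:9]=[N+:6]=[C:2](C)N.C#[CH:4]>>C#[C:4][C:2](C)(N)/[N:6]=[CH:9]/C`. The class of this step gathers steps that start from two molecules, drawn from a public data set and recomputed at one level, in each of which, as here, a carbon-carbon bond forms, a carbon-hydrogen bond forms, a carbon-hydrogen bond breaks and a carbon-nitrogen double bond becomes a single bond. The sorting looks at the changing bonds and at which of them share an atom, at nothing beyond in the molecules; the members hold up to 9 non-hydrogen atoms.

What is the first reactant, `C[C-:9]=[N+:6]=[C:2](C)N`? It is an open chain in which N6 stands between C9 and C2, with a double bond on each side. N6 carries a formal positive charge and C9 a formal negative charge, and the molecule as a whole is neutral. Neither C9 nor C2 bears a hydrogen atom as drawn; the amino nitrogen on C2 bears two.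

What is the second reactant, `C#[CH:4]`? It is acetylene, two carbons joined by a triple bond with one hydrogen on each. C4 is one of these carbons, and H4 is the hydrogen on it.

Which bonds change, and between which atoms? H4 changes carbons: C4-H4 breaks and C9-H4 forms. C4 takes up C2 in its place, as the new bond C2-C4 forms. C2-N6 drops to a single bond.

What is new in the product, `C#[C:4][C:2](C)(N)/[N:6]=[CH:9]/C`? C2 bears the ethynyl group through C4, beside its methyl and amino groups and N6, and C9 bears the former H4 beside its methyl group. The formal charges are gone from N6 and C9, and the two reactants have become one neutral imine.

Measured from the separated molecules, the two barriers share one level, B3LYP-D3(BJ)/def2-SVP, which also gave geometries and harmonic frequencies; each gas counts as ideal, 1 atm, 298.15 K; in this class two molecules meet at the saddle point. Three terms lead from the electronic barrier to the free energy of activation: zero-point energy, thermal enthalpy, and minus the temperature times the entropy, each as a change. In free energy the barrier of this step reads 13.5 kcal/mol, in electronic energy 4.4 kcal/mol: they differ by the correction, +9.1 kcal/mol. At the saddle point the two partners travel and tumble as one body; the free motion that is lost shows in the entropy term, +10.6 kcal/mol by itself. 47 of this class's steps give a median correction of +9.7 kcal/mol; their middle four fifths span +8.0 kcal/mol to +11.7 kcal/mol; the step told here lies inside that range. The rule to carry over: electronic barrier plus 9.7 kcal/mol gives the barrier in free energy, within 2.0 kcal/mol for at least four in five counted steps. On this step the rule predicts 14.1 kcal/mol, the calculation finds 13.5 kcal/mol, 0.6 kcal/mol away, inside the margin.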